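`CC(C)C[C:8]#[N+:3][CH-:2]/[C:7](C)=[N:9]/C`

Which bonds have to be made and which broken among C8, N3, C2, C7 and N9 in `CC(C)C[C:8]#[N+:3][CH-:2]/[C:7](C)=[N:9]/C>>CC(C)C[c:8]1[n:9](C)[c:7](C)[cH:2][n:3]1`?

The step drawn here, read from left to right, is a ring closure of a C-imidoyl nitrile ylide to an imidazole.

One bond is new on the product side: C8-N9 forms. It is the only bond drawn as forming, and none is drawn as broken. Every other change in the drawing is a change of bond order between atoms that are already joined.

What is the molecule on the left? It is an open chain running from C8 through N3, C2 and C7 to N9. A triple bond joins C8 and N3, and a double bond joins C7 and N9. N3 carries a formal positive charge and C2 a formal negative charge.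

What is the molecule on the right? It is an imidazole, a five-membered ring with two nitrogen atoms and no formal charges. The new bond joins the two ends of the chain, and N9 is the ring nitrogen that bears a substituent.

Which drawn orders change with the closure? C8-N3 drops from a triple to a double bond. C2-C7 rises to a double bond. C7-N9 drops to a single bond.

What sits at the reacting atoms? C8 carries an isobutyl group and N9 a methyl group. C7 carries a methyl group too, and C2 one hydrogen.

Throughout this class one molecule becomes another; a single level serves throughout, B3LYP-D3(BJ)/def2-SVP in the gas phase, for geometries and harmonic frequencies too; the two reaction energies told here are taken between the reactant and the product, each at its lowest located minimum, as the product side's energy less the reactant side's.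

The electronic reaction energy of this step, -59.3 kcal/mol, becomes -56.6 kcal/mol with zero-point energy: the correction amounts to +2.7 kcal/mol.

Every vibration keeps some energy even at absolute zero, its zero-point energy; as many molecules leave as entered, and what changes is how stiff the vibrations are.

Whatever the class, over 14,077 computed steps in which one molecule becomes another, the largest with 26 non-hydrogen atoms, the middle one of the corrections is 0.0 kcal/mol; four in five stay between -0.9 kcal/mol and +1.8 kcal/mol; for any such step of a class not counted here the electronic reaction energy stands as the estimate; margin 1.8 kcal/mol.

In this class by itself 43 steps are counted: a median correction of +3.0 kcal/mol, with four in five from +2.7 kcal/mol to +3.3 kcal/mol; this step lies at the lower end of that range.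

The finer rule puts the reaction energy with zero-point energy of a further step of the class at its electronic reaction energy plus 3.0 kcal/mol, margin 0.3 kcal/mol, that range's farthest reach from its median; the two margins come from how far the corrections scatter; the error of the level itself is in neither.

This step by the coarser rule: -59.3 kcal/mol unchanged, against -56.6 kcal/mol from the calculation, a gap of 2.7 kcal/mol, outside that rule's margin of 1.8 kcal/mol.

By the class's rule the estimate is -59.3 kcal/mol plus 3.0 kcal/mol, or -56.3 kcal/mol: a gap of 0.3 kcal/mol to the computed -56.6 kcal/mol, inside that rule's margin of 0.3 kcal/mol; the nearer estimate is the class's. This step's electronic reaction energy is better taken from ωB97M-V/def2-TZVP, which on the same geometries gives -66.6 kcal/mol.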